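In the left-hand molecule of `CC(=O)[N-:2][N+:3](C)=[CH2:8].CO/[CH:4]=[CH:1]/C>>CO[C@H:4]1[N:2](C(C)=O)[N:3](C)[CH2:8][C@@H:1]1C`, an acetyl group sits on N2 and a methyl group on N3; in the right-hand molecule, a methoxy group sits on C4 and a methyl group on C1.

As drawn, from left to right, this step is a 1,3-dipolar cycloaddition of an azomethine imine to an alkene.

What does the left-hand molecule bring? In `CC(=O)[N-:2][N+:3](C)=[CH2:8]` the atoms N2, N3 and C8 form a chain of three. N2 carries a formal negative charge and the carbonyl carbon of the acetyl group. N3 carries a formal positive charge and is double-bonded to C8, a methylene end with two hydrogens. The molecule as a whole is neutral.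

What does the alkene bring? In `CO/[CH:4]=[CH:1]/C` a double bond joins C4 to C1, and each of these carbons bears one hydrogen. The oxygen of the methoxy group is bonded directly to C4. The double bond is drawn trans, with the methoxy and methyl groups across it from each other.

Which atoms pair up? C8, the methylene end, bonds to C1, the carbon bearing the methyl group. N2, the acetylated nitrogen, bonds to C4, the carbon bearing the methoxy group.

Which bonds change? Two bonds form, C8-C1 and N2-C4, and no bond breaks. C8-N3 drops to a single bond, and C1-C4 drops to a single bond.

What is new in the product? The molecule `CO[C@@H:4]1[C@@H:1](C)[CH2:8][N:3](C)[N:2]1C(C)=O` holds a new ring of five atoms, with its two nitrogens bonded to each other. Neither N2 nor N3 bears a formal charge now. C4 now bears the methoxy group, one hydrogen and N2, and C1 bears the methyl group, one hydrogen and C8. Both C4 and C1 are stereocentres as drawn.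

On geometries from B3LYP-D3(BJ)/def2-SVP throughout: electronic energies in the gas phase, with barriers from the separated molecules. This step's numbers are for its endo transition state. Endo and exo go by the alkene's methyl group here, and not by its ether group. At B3LYP-D3(BJ)/def2-SVP this step's barrier is 7.1 kcal/mol, at B3LYP-D3(BJ)/def2-TZVP 11.5 kcal/mol: a move by +4.4 kcal/mol. The 95 steps of its class computed alike show +4.2 kcal/mol in the median for that change, eight of ten between +3.5 kcal/mol and +5.0 kcal/mol: this step lies inside that span. Add the class's median to a barrier at B3LYP-D3(BJ)/def2-SVP: in eight of ten or more of these steps the sum lay within 0.8 kcal/mol of the barrier at B3LYP-D3(BJ)/def2-TZVP; on a next step of the class allow for as much. Held against this step: the sum, 11.3 kcal/mol, lies 0.2 kcal/mol from the barrier at B3LYP-D3(BJ)/def2-TZVP, 11.5 kcal/mol: inside the allowance.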